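A: Take `C[C:8]1=[C:7](C)[C@@H:9](C(F)(F)F)[C:2]1=O` and start at the four-membered ring. C2 carries the carbonyl oxygen, C8 and C7 each carry a methyl group and share the ring double bond, and C9 carries one hydrogen and the trifluoromethyl group.

B: And what does the reaction do to that ring?

A: The labelled reaction is `C[C:8]1=[C:7](C)[C@@H:9](C(F)(F)F)[C:2]1=O>>C[C:8](/[C:7](C)=[CH:9]\C(F)(F)F)=[C:2]=O`. C2-C9 breaks and the ring opens. C2-C8 rises to a double bond, C7-C9 rises to a double bond, and C8-C7 drops to a single bond. The open product is `C[C:8](=[C:2]=O)/[C:7](C)=[CH:9]\C(F)(F)F`. C2 stands at one end of the chain, bound to its oxygen and to C8, and C9 stands at the other end, with its hydrogen and the group it carried in the ring.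

B: Do all the members make those same changes?

A: Yes, all four open the same ring at the same bond. The methyl groups on C8 and C7 stay the same throughout. What varies is the group on C9. Besides the trifluoromethyl member there are `CC1=C(C)[C@@H](Br)C1=O`, the bromo member, `CC1=C(C)[C@H](Cl)C1=O`, the chloro member, and `CC1=C(C)[C@H](F)C1=O`, the fluoro member.

B: Then the varied group is bonded directly to one end of the bond that breaks. How do the four sort as drawn?

A: Into two groups, by the atom bonded to C9. The bromo, chloro and fluoro members put a halogen atom straight on C9. The trifluoromethyl member puts a carbon there, and its three fluorine atoms stand on that carbon.

B: That leaves two open questions. How high is the barrier in each member, and which other quantity changes along with it?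

A: Start with the barriers. Barriers are counted from the reactant at its lowest located minimum; unless something else is named they are given in electronic energy, in the gas phase, at ωB97M-V/def2-TZVP//B3LYP-D3(BJ)/def2-SVP. For the four ring openings the calculation arranges them in rising order of the barrier in electronic energy above the reactant at its lowest located minimum at ωB97M-V/def2-TZVP//B3LYP-D3(BJ)/def2-SVP in the gas phase: the trifluoromethyl member, 30.8 kcal/mol; the bromo member, 37.6 kcal/mol, and the chloro member, 38.2 kcal/mol, about the same; the fluoro member, 40.4 kcal/mol.

B: How wide is the spread?

A: The four members span a range of 9.6 kcal/mol between the lowest and the highest value of the barrier in electronic energy above the reactant at its lowest located minimum at ωB97M-V/def2-TZVP//B3LYP-D3(BJ)/def2-SVP in the gas phase in the series.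

B: Take one quantity at a time, beginning with the energy of the whole reaction. What are the values?

A: Comparing open product with closed ring, the computed values come in rising order of the reaction energy in electronic energy between the separate, relaxed molecules of the two sides at ωB97M-V/def2-TZVP//B3LYP-D3(BJ)/def2-SVP in the gas phase: the fluoro member, 5.9 kcal/mol, and the chloro member, 6.8 kcal/mol, about the same; the trifluoromethyl member, 8.4 kcal/mol, and the bromo member, 8.5 kcal/mol, about the same.

B: Does the reaction energy go along with the barrier here?

A: Among the four members, in every pair that differs in both, the lower barrier in electronic energy above the reactant at its lowest located minimum at ωB97M-V/def2-TZVP//B3LYP-D3(BJ)/def2-SVP in the gas phase goes with the higher reaction energy between the separate, relaxed molecules of the two sides; in two further pairs the barrier differs though the reaction energy does not.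

B: Now the bond that breaks. How far has C2-C9 come at the saddle point?

A: On that question, the bond orders are of Wiberg's kind, in the IAO basis, at B3LYP-D3(BJ)/def2-SVP. The transition state is late in all four members. C2-C9 stands at 67% of its change in bond order at the transition state of the trifluoromethyl member, and C2-C9 stands at 64% of its change in bond order at the transition state of the bromo member. C2-C9 stands at 63% of its change in bond order at the transition state of the chloro member, and C2-C9 stands at 61% of its change in bond order at the transition state of the fluoro member.

B: And the geometry of the same bond? What distance separates C2 and C9 at the saddle point?

A: The optimised structures have C2-C9 measuring 2.22 Å at the transition state of the trifluoromethyl member and C2-C9 measuring 2.19 Å at the transition state of the bromo member. Those of the other pair have C2-C9 measuring 2.17 Å at the transition state of the chloro member and C2-C9 measuring 2.13 Å at the transition state of the fluoro member.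

B: Does the C2-C9 distance at the transition state go along with the barrier?

A: Among the four members, in every pair that differs in both, the lower barrier in electronic energy above the reactant at its lowest located minimum at ωB97M-V/def2-TZVP//B3LYP-D3(BJ)/def2-SVP in the gas phase goes with the longer C2-C9 distance at the transition state; in one further pair the barrier differs though that distance does not.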